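Question: how high is the barrier for the ring closure between `C=[N+]([O-])CC` and `C=CCC#N`, and what does that number depend on?

Begin with the structures as drawn. In `CC[N+:9](=[CH2:7])[O-:4]` the positively charged N9 carries an ethyl group, a double bond to the unsubstituted methylene C7, and the negatively charged O4. In `N#CC[CH:5]=[CH2:1]` the terminal methylene C1 is doubly bonded to C5, and C5 bears a cyanomethyl group, which leaves one saturated carbon between the cyano group and the double bond. C7-C1 forms and O4-C5 forms, giving the ring of `CC[N:9]1[CH2:7][CH2:1][C@H:5](CC#N)[O:4]1`. C7-N9 drops to a single bond, and C1-C5 drops to a single bond. At the saddle point the reacting atoms form a ring of five atoms, in the exo shape.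

The forecaster reasoned that the cyano group, insulated by its methylene, should pull only mildly on the alkene. It thought that the partner with the unsubstituted methylene end lacks stabilising conjugation and should therefore be a reactive one. From these two points the forecaster expected a barrier typical of cycloadditions of this kind. For the reaction energy the forecaster argued that two pi bonds would be traded for two sigma bonds in an unstrained ring, so that much energy should be released. It thought that the weak nitrogen-oxygen bond kept in the product would temper that release.

An energy needs its convention: the level is ωB97M-V/def2-TZVP//B3LYP-D3(BJ)/def2-SVP in the gas phase and the energies are given in electronic energy, unless something else is named; a barrier is counted from the separated molecules. For this saddle point the calculation gives a barrier in electronic energy above the separated molecules at ωB97M-V/def2-TZVP//B3LYP-D3(BJ)/def2-SVP in the gas phase that comes to 8.9 kcal/mol. The blind forecast of 13.5 kcal/mol for the barrier in electronic energy above the separated molecules at ωB97M-V/def2-TZVP//B3LYP-D3(BJ)/def2-SVP in the gas phase was 4.6 kcal/mol too high. The product side lies at a -36.4 kcal/mol reaction energy in electronic energy between the separate, relaxed molecules of the two sides at ωB97M-V/def2-TZVP//B3LYP-D3(BJ)/def2-SVP in the gas phase. On that quantity, the blind forecast of -32.0 kcal/mol for the reaction energy in electronic energy between the separate, relaxed molecules of the two sides at ωB97M-V/def2-TZVP//B3LYP-D3(BJ)/def2-SVP in the gas phase was 4.4 kcal/mol too high.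

The same saddle point carries other numbers as well: on the geometries optimised at B3LYP-D3(BJ)/def2-SVP, the saddle point's and those of the minima on both sides, the barrier in electronic energy above the separated molecules in the gas phase comes to 4.0 kcal/mol at B3LYP-D3(BJ)/def2-SVP, 3.4 kcal/mol at B3LYP-D3(BJ)/6-31G(d), 6.4 kcal/mol at PBE0-D3(BJ)/def2-TZVP, 10.6 kcal/mol at ωB97X-D/def2-TZVP and 8.9 kcal/mol at ωB97M-V/def2-TZVP. Each can be set against the geometry's own level. With the other small basis, in electronic energy in the gas phase, the change from B3LYP-D3(BJ)/def2-SVP to B3LYP-D3(BJ)/6-31G(d)//B3LYP-D3(BJ)/def2-SVP moves the barrier, counted from the separated molecules, by 0.6 kcal/mol, which counts as about the same. Next, in electronic energy in the gas phase, the change from B3LYP-D3(BJ)/def2-SVP to PBE0-D3(BJ)/def2-TZVP//B3LYP-D3(BJ)/def2-SVP raises the barrier, counted from the separated molecules, by 2.4 kcal/mol. Finally, in electronic energy in the gas phase, the change from B3LYP-D3(BJ)/def2-SVP to ωB97X-D/def2-TZVP//B3LYP-D3(BJ)/def2-SVP raises the barrier, counted from the separated molecules, by 6.6 kcal/mol.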